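Where does the saddle point of this step lie along its path, and how does that stand among steps of its kind?

Begin with what sits on and next to the reacting atoms in the drawing: `FC(F)(F)[C:6]1=[CH:1][C@H:5]([SiH3:8])[CH:2]=[CH:3]1>>FC(F)(F)[C:6]1=[CH:3][C@@H:2]([SiH3:8])[CH:5]=[CH:1]1`. Walk around the ring and read each atom in turn; the carbons run C6, C1, C5, C2, C3 and back to C6. C5 carries the silyl group and one hydrogen. The silicon of that group, Si8, carries three hydrogens. C2, the ring neighbour of C5 on one side, carries one hydrogen. C1, the ring neighbour of C5 on the other side, also carries one hydrogen, and it is doubly bonded to C6. C6 carries the trifluoromethyl group and no hydrogen. C3 carries one hydrogen, is doubly bonded to C2 and singly bonded to C6. The trifluoromethyl group therefore stands on neither carbon that holds silicon in the drawn molecules: C6 lies one bond from C1 and one bond from C3.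

The step drawn here, read from left to right, is a [1,5]-sigmatropic shift of a silyl group around a cyclopentadiene ring.

Now take the step bond by bond. The drawn ring has five carbon atoms, in the reactant and in the product alike. Si8-C2 forms and Si8-C5 breaks, so the silyl group passes from C5 to its ring neighbour C2. Each of these two carbons keeps its own hydrogen. The ring double bonds answer to this. C5-C1 rises to a double bond, and C3-C6 rises to a double bond. C2-C3 drops to a single bond, and C6-C1 drops to a single bond. Now compare the two ends. In the product, C6 is doubly bonded to C3, and C3 is joined to the silyl-bearing carbon C2. In the reactant, C6 is doubly bonded to C1, and C1 is joined to the silyl-bearing carbon C5. The two molecules thus have one and the same connectivity. They carry opposite stereo marks at the silyl-bearing carbon, and they are mirror images of one another.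

Counted from the minimum at the reactant end of the path, the energies are electronic, at B3LYP-D3(BJ)/def2-SVP in the gas phase; how far a bond has come is measured by the share made of its change in Wiberg bond order from end to end of the path. 13.8 kcal/mol up to the saddle point, 0.0 kcal/mol from end to end of the path. The saddle point has Si8-C2 at 2.16 Å (bond order 0.42) and Si8-C5 at 2.17 Å (bond order 0.42). At the saddle point the two forming and breaking bonds have come 50% of their way on the mean; its class, 152 steps computed alike, has a median of 51%, with eight of ten from 49% to 54%: this step lies at the lower edge of that span. Cut in two at their median reaction energy, +1.4 kcal/mol, these steps part so: the half with the lower reaction energies has its saddle points at a median of 50%, the other half at 52%: in this class the bonds have come less far at the saddle points of the steps with the lower reaction energies; this step is of the half with the lower reaction energies. Beside two other classes computed alike, from the most downhill on, each with its median reaction energy and the median of how far the bonds have come at its saddle points: a 1,3-dipolar cycloaddition of a nitrile ylide to an alkene, 166 steps: -61.9 kcal/mol, 23%; a [3,3]-sigmatropic rearrangement of an allylic imidate to an amide (the Overman type), 90 steps: -19.1 kcal/mol, 45%; this step's class, 152 steps: +1.4 kcal/mol, 51%. At the more reliable ωB97M-V/def2-TZVP the median reaction energy for the 1,3-dipolar cycloaddition of a nitrile ylide to an alkene would be about -70 kcal/mol in place of -61.9 kcal/mol.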